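In `C[C@H:5]1[CH:4]=[C:2](c2ncco2)[CH2:1][C:7](=O)[O:3]1>>C/[CH:5]=[CH:4]/[C:2](c1ncco1)=[CH2:1].O=[C:7]=[O:3]`, C5 carries the methyl group and one hydrogen and is joined to the ring oxygen O3 and to C4. C4 carries one hydrogen and stands in a double bond to C2. C2 carries the oxazole ring, attached through the oxazole carbon that lies between its nitrogen and its oxygen. C1 is a methylene group between C2 and the carbonyl carbon C7, and C7 bears the carbonyl oxygen and is joined to O3.

What kind of ring holds these atoms? The reactant `C[C@H:5]1[CH:4]=[C:2](c2ncco2)[CH2:1][C:7](=O)[O:3]1` is a six-membered lactone. Walking round the ring one meets C1, C2, C4, C5, O3 and C7, and C7 closes back onto C1.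

Which bonds have to go? The second product, `O=[C:7]=[O:3]`, holds C7, O3 and the carbonyl oxygen. Two bonds tie these atoms to the rest of the ring: C1-C7 breaks and C5-O3 breaks, in the same step. No new bond forms between any two atoms, and O3-C7 rises to a double bond.

What becomes of the four carbons left behind? They make up the chain of the diene `[CH2:1]=[C:2](/[CH:4]=[CH:5]/C)c1ncco1`, which runs C1, C2, C4, C5. C1-C2 rises to a double bond, C4-C5 rises to a double bond, and C2-C4 drops to a single bond. The oxazole ring stays on C2 and the methyl group stays on C5, and no hydrogen changes its atom. C5 is the one stereocentre of the reactant, and in the diene it is an alkene carbon.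

How high is the saddle point on the way to these two products?

Each number in a solvent rests on single points at the gas-phase geometries, in electronic energy at B3LYP-D3(BJ)/def2-SVP, and is set against the gas phase; the barrier is counted from the minimum at the reactant end of the path; up to 0.5 kcal/mol counts as about the same.

For the loss of `O=C=O` from the ring, the calculation gives a barrier of 33.8 kcal/mol in the gas phase.

Acetonitrile lowers the barrier by 3.3 kcal/mol in the conductor-like model and lowers it by 2.4 kcal/mol in SMD.

Toluene lowers the barrier by 1.6 kcal/mol in the conductor-like model and lowers it by 0.9 kcal/mol in SMD.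

In the conductor-like model the barrier comes out 1.7 kcal/mol lower in acetonitrile than in toluene.

By charge is meant the IAO charge.

The labelled atoms are the ring atoms of the lactone as drawn, C1, C2, C4, C5, C7 and O3; at them C1-C7 and C5-O3 break, C1-C2, C4-C5 and O3-C7 rise to double bonds, and C2-C4 drops to a single bond.

At the transition state the labelled atoms bear 0.18 e more charge, signs aside, than at the reactant end of the path.

Of every 100 steps computed alike whose labelled atoms bear over 0.10 e more charge, signs aside, at the transition state, acetonitrile in the conductor-like model lowers the barrier in 64, leaves it about the same in 21 and raises it in 15: this step is one of the 64 with the lower barrier; in SMD acetonitrile lowers this step's barrier.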